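On seeing the two structures, the forecaster thought of a ketene adding across an aldehyde carbonyl in a cycloaddition that would close a four-membered ring. Partner A is `O=[C:6]=[CH:7]Cl`, which bears C6 and C7, and partner B is `N#Cc1cccc([CH:5]=[O:3])c1`, which bears O3 and C5. Read from the drawings, two bonds form, C7-C5 and C6-O3, while C7-C6 and C5-O3 each drop to a single bond. In the drawn product C7 carries the chlorine, C5 carries the aryl ring with its cyano group, and C6 keeps its oxygen as a carbonyl group.

The forecaster reasoned that C6 would be highly electrophilic between its two cumulated pi bonds. It reasoned too that O3 would be the most nucleophilic site of the aldehyde carbonyl. The forecaster expected C6-O3 to be well developed at the transition state and C7-C5 to be much longer. The forecaster argued that the chlorine on C7 should make C6 still more electrophilic and bring the barrier down. The forecaster reasoned that the cyano group meta to the formyl carbon should make O3 a weaker nucleophile and C5 a stronger electrophile. The forecaster judged that these opposing effects would be balanced in a single estimate of the barrier above the complex of the two partners. Averaging one advanced bond and one barely started, the forecaster concluded that the transition state would sit at a central position along the path.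

The calculation finds that the path has a single stage. For the carbon-carbon contact, the finished ring has a C7-C5 distance of 1.55 Å at the product end of the path, and the saddle point has a C7-C5 distance of 2.57 Å at the transition state. The forecast of 2.25 Å for C7-C5 came out 0.32 Å too short. The carbon-oxygen contact appears in the finished ring with a C6-O3 distance of 1.37 Å at the product end of the path and at the saddle point with a C6-O3 distance of 1.66 Å at the transition state. The forecast of 1.75 Å for C6-O3 came out 0.09 Å too long, which counts as a hit.

A distance alone leaves open how much bonding exists at that point. For what comes next, by bond order is meant the Wiberg bond order in the IAO basis, by charge the IAO charge, at B3LYP-D3(BJ)/def2-SVP. The optimised saddle point carries a bond order of 0.20 for C7-C5 at the transition state and a bond order of 0.54 for C6-O3. The two bonds drawn double in the partners stand at a bond order of 1.37 for C7-C6 and a bond order of 1.41 for C5-O3. C7-C5 stands at 21% of its change in bond order, and C6-O3 stands at 51% of its change in bond order. Along the path C6-O3 changes before C7-C5. The two forming bonds have made 36% of their change in bond order on average at the transition state. The blind forecast that the transition state would be central does not hold: the saddle point is early.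

Among the frontier orbitals of the two partners, the gap from the HOMO of partner A to the LUMO of partner B at B3LYP-D3(BJ)/def2-SVP, 4.0 eV, is smaller than the gap from the HOMO of partner B to the LUMO of partner A at B3LYP-D3(BJ)/def2-SVP, 5.5 eV. On the transfer of charge, partner A has taken up 0.11 e of charge at the transition state, and partner B has given up 0.11 e of charge at the transition state.

The energy of the step is the remaining question. Energies are given in electronic energy at ωB97M-V/def2-TZVP//B3LYP-D3(BJ)/def2-SVP in the gas phase, unless something else is named, and a barrier is counted from the complex of the two partners. Between the ends of the path stands a -29.6 kcal/mol reaction energy in electronic energy between the minima at the two ends of the path at ωB97M-V/def2-TZVP//B3LYP-D3(BJ)/def2-SVP in the gas phase. The climb to the saddle point comes next. In the calculation, on the geometries optimised at B3LYP-D3(BJ)/def2-SVP, the saddle point's and those of the minima on both sides, the barrier in electronic energy above the complex of the two partners in the gas phase comes to 17.4 kcal/mol at B3LYP-D3(BJ)/def2-SVP, 17.8 kcal/mol at B3LYP-D3(BJ)/def2-TZVP, 22.1 kcal/mol at M06-2X/def2-TZVP, 21.5 kcal/mol at ωB97X-D/def2-SVP and 21.9 kcal/mol at ωB97M-V/def2-TZVP. The blind forecast of 28.0 kcal/mol for the barrier in electronic energy above the complex of the two partners at ωB97M-V/def2-TZVP//B3LYP-D3(BJ)/def2-SVP in the gas phase came out 6.1 kcal/mol too high.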